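Step to keep for later: `c1c(/C=C/c2ccc(cc2)OC)c(c(cc1OC)OC)/C=C(/c1[cH:8][cH:5][c:7](OC)cc1)C#N.F[C:1](F)F>>C(/C1=CC=[C:7](OC)[C@H:5]([CH:8]1)[C:1](F)(F)F)(=C\c1c(cc(cc1/C=C/c1ccc(OC)cc1)OC)OC)C#N`.

On seeing these structures the forecaster thought the trifluoromethyl radical would be strongly electrophilic and quite reactive. The change drawn is an addition of a small carbon radical to a carbon of a six-membered aromatic ring. From the drawing, C5-C1 is the new bond. C5 is a ring carbon bearing hydrogen and bonded to C7 and C8, and C7 bears a methoxy group.

The forecaster reasoned that additions of this kind should be exothermic, even at the cost of the aromatic ring under attack. It reasoned that the methoxy group on C7 should activate C5 by donating electron density. It also expected the methoxy oxygen to stabilize the unpaired electron in the adduct. The forecaster judged that the cyanovinyl substituent should sit meta to C5 and stay out of that delocalization. That group should withdraw some density from the ring, and this should offset the methoxy help only slightly.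

The forecaster pictured the large and polarizable substrate gaining dispersion and polar attraction as the radical approached. That should ease the electronic barrier as measured from the separate molecules. Some charge transfer from the ring to the radical should help at the transition state too. The forecaster concluded that the barrier should come out positive and easy to climb. Since the step should be exothermic with an easy climb, the forecaster expected an early and reactant-like transition state. C5-C1 should remain long there, stretched beyond its final length.

Now the numbers. For all that comes next, the scale is gas-phase electronic energy, from the separated molecules. Both energies and geometries rest on OrbMol v2 (a neural network potential).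

The calculation arrives at a barrier that comes to 2.6 kcal/mol. The blind guess of 2.0 kcal/mol for the barrier ended up 0.6 kcal/mol too low. For the whole step there is a reaction energy that comes to -21.6 kcal/mol between the separate, relaxed molecules of the two sides. The barrier comes from a single starting conformer.

Next, the geometry around C5. The ring bonds at that carbon show C8-C5 of length 1.39 Å at the path's reactant end and C5-C7 at 1.39 Å in the path's first minimum. Across the reaction one finds a C8-C5 length of 1.50 Å at the path's product end and C5-C7 at 1.50 Å in the path's last minimum, along with C5-C1 of length 1.54 Å at the product end. The saddle point itself shows C8-C5 of length 1.42 Å in the transition structure and C5-C7 at 1.42 Å at the saddle, beside C5-C1 at 2.18 Å in the transition state. The guess of 2.35 Å for C5-C1 proved 0.17 Å too long. The potential imitates ωB97M-V in def2-TZVPD. A fit to DFT on steps of this kind raised the energy of the separated reactants by four tenths of a kcal/mol.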